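How much does the barrier of this step depend on the level of theory?

Let us start with the bonds, and read them off the step as drawn: `C[C:5]#[N+:3][N-:4]/[C:2](C)=[N:1]/c1ccccc1F>>C[c:5]1[n:3][n:4][c:2](C)[n:1]1-c1ccccc1F`. One new bond is needed: C5-N1 forms, and the drawing shows no bond that breaks outright. The other changes lie along the chain that joins those two atoms. C5-N3 is drawn as a triple bond on the left and as a ring bond on the right. N4-C2 gains double-bond character, and C2-N1 drops to a single bond. On the left, N3 carries a formal plus charge and N4 a formal minus charge; on the right, both formal charges are gone. C5 and C2 each keep their methyl group, and N1 keeps its fluorophenyl ring. The product carries a five-membered ring.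

As drawn, from left to right, this step is a ring closure of an N-imidoyl nitrile imine to a 4H-1,2,4-triazole.

The saddle point and the minima on both sides were optimised at B3LYP-D3(BJ)/def2-SVP, and every other level here is a single point on those geometries. That gives your question a clear form. How far does each other level shift the barrier from the value at the geometry's own level? How high is the barrier at each of them? And what reaction energy belongs to each? We take them in that order, and one convention comes in here: barriers are counted from the reactant at its lowest located minimum; unless something else is named they are given in electronic energy, in the gas phase, at B3LYP-D3(BJ)/def2-SVP.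

Begin with the dispersion term itself: at B3LYP-D3(BJ)/def2-SVP, in electronic energy, the D3(BJ) dispersion term lowers the barrier, counted from the reactant at its lowest located minimum, by 1.5 kcal/mol. Next comes a change of basis set: set against B3LYP-D3(BJ)/def2-SVP, B3LYP-D3(BJ)/def2-TZVP//B3LYP-D3(BJ)/def2-SVP moves the barrier, counted from the reactant at its lowest located minimum, by 0.2 kcal/mol, which counts as about the same, both in electronic energy in the gas phase. Then a new functional stands on that same basis set: set against B3LYP-D3(BJ)/def2-SVP, ωB97M-V/def2-TZVP//B3LYP-D3(BJ)/def2-SVP moves the barrier, counted from the reactant at its lowest located minimum, by 0.3 kcal/mol, which counts as about the same, both in electronic energy in the gas phase. One further functional returns to the basis set of the geometry's own level: set against B3LYP-D3(BJ)/def2-SVP, ωB97X-D/def2-SVP//B3LYP-D3(BJ)/def2-SVP moves the barrier, counted from the reactant at its lowest located minimum, by 0.5 kcal/mol, which counts as about the same, both in electronic energy in the gas phase.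

Now to the barriers themselves, in the same order of levels, with B3LYP-D3(BJ)/6-31G(d) added at its place among them. The barrier in electronic energy above the reactant at its lowest located minimum in the gas phase, always with the saddle point and the minima on both sides as optimised at B3LYP-D3(BJ)/def2-SVP, comes to 4.9 kcal/mol at B3LYP-D3(BJ)/def2-SVP, 6.4 kcal/mol at B3LYP/def2-SVP, 3.9 kcal/mol at B3LYP-D3(BJ)/6-31G(d), 5.1 kcal/mol at B3LYP-D3(BJ)/def2-TZVP, 4.6 kcal/mol at ωB97M-V/def2-TZVP and 5.4 kcal/mol at ωB97X-D/def2-SVP.

And the whole step, from the open chain to the ring? We keep the same order of levels here. The calculation gives a -50.3 kcal/mol reaction energy in electronic energy between the separate, relaxed molecules of the two sides at B3LYP-D3(BJ)/def2-SVP in the gas phase. Beside it stands a -47.5 kcal/mol reaction energy in electronic energy between the separate, relaxed molecules of the two sides at B3LYP/def2-SVP//B3LYP-D3(BJ)/def2-SVP in the gas phase. The next entry is a -53.1 kcal/mol reaction energy in electronic energy between the separate, relaxed molecules of the two sides at B3LYP-D3(BJ)/6-31G(d)//B3LYP-D3(BJ)/def2-SVP in the gas phase. Then comes a -49.1 kcal/mol reaction energy in electronic energy between the separate, relaxed molecules of the two sides at B3LYP-D3(BJ)/def2-TZVP//B3LYP-D3(BJ)/def2-SVP in the gas phase. With the new functional on that basis set, the step has a -57.4 kcal/mol reaction energy in electronic energy between the separate, relaxed molecules of the two sides at ωB97M-V/def2-TZVP//B3LYP-D3(BJ)/def2-SVP in the gas phase. The closing entry is a -57.3 kcal/mol reaction energy in electronic energy between the separate, relaxed molecules of the two sides at ωB97X-D/def2-SVP//B3LYP-D3(BJ)/def2-SVP in the gas phase.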